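What can be read off the drawing before any energy is known? In `CO[c:5]1o[cH:6][cH:3][cH:9]1` a five-membered ring holds one oxygen, C5 bears a methoxy group, and C6, C3 and C9 each bear a hydrogen. In `NC(=O)[CH:4]=[CH2:7]` the amide group sits on C4, and C7 is a plain methylene end. The product `CO[C@@:5]12O[C@@H:6]([CH:3]=[CH:9]1)[C@@H:4](C(N)=O)[CH2:7]2` shows what has to happen. C5-C7 forms and C6-C4 forms. C9-C3 rises to a double bond, while C5-C9, C3-C6 and C7-C4 each drop to a single bond. At the saddle point the reacting atoms form a ring of six atoms, in the endo shape, with the amide carbonyl group s-cis to the C7-C4 double bond.

How high should the climb be? The forecaster reasoned that the ring would resist giving up its cyclic conjugation. It reasoned that the methoxy group as a donor and the amide as an acceptor would pay back part of that cost. For the reaction energy, the forecaster argued that trading two pi bonds for two sigma bonds should release energy, and it thought that the bicyclic product would keep this release small.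

A number needs its convention, and here the level is ωB97M-V/def2-TZVP//B3LYP-D3(BJ)/def2-SVP in the gas phase and the energies are given in electronic energy, unless something else is named; a barrier is counted from the separated molecules. Concerning the height, the blind forecast of 18.0 kcal/mol for the barrier in electronic energy above the separated molecules at ωB97M-V/def2-TZVP//B3LYP-D3(BJ)/def2-SVP in the gas phase is exactly the calculated value and counts as a hit. The blind forecast of -14.0 kcal/mol for the reaction energy in electronic energy between the separate, relaxed molecules of the two sides at ωB97M-V/def2-TZVP//B3LYP-D3(BJ)/def2-SVP in the gas phase lies 4.3 kcal/mol over the calculated value.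

Which other numbers may be called the barrier of this same saddle point? Start with the kind of energy: going from electronic energy to electronic energy with zero-point energy at B3LYP-D3(BJ)/def2-SVP in the gas phase raises the barrier, counted from the separated molecules, by 1.2 kcal/mol. The enthalpy of activation is the difference in enthalpy between the saddle point and the starting molecules, thermal terms included. For that kind, going from electronic energy to enthalpy at B3LYP-D3(BJ)/def2-SVP in the gas phase moves the barrier, counted from the separated molecules, by 0.4 kcal/mol, which counts as about the same. Next comes the free energy, where going from electronic energy to free energy (harmonic, 1 atm) at B3LYP-D3(BJ)/def2-SVP in the gas phase raises the barrier, counted from the separated molecules, by 14.6 kcal/mol. With the low modes treated differently, the calculation arrives at a barrier in free energy (low modes after Grimme, 1 atm) above the separated molecules at ωB97M-V/def2-TZVP//B3LYP-D3(BJ)/def2-SVP in the gas phase that comes to 32.9 kcal/mol. Changing the standard state as well leaves a barrier in free energy (low modes after Grimme, 1 M) above the separated molecules at ωB97M-V/def2-TZVP//B3LYP-D3(BJ)/def2-SVP in the gas phase that comes to 31.0 kcal/mol.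

What does the choice of level do on fixed geometries? Side by side, on the geometries optimised at B3LYP-D3(BJ)/def2-SVP, the saddle point's and those of the minima on both sides, the barrier in electronic energy above the separated molecules in the gas phase comes to 14.3 kcal/mol at B3LYP-D3(BJ)/def2-SVP, 18.2 kcal/mol at B3LYP-D3(BJ)/def2-TZVP, 10.8 kcal/mol at PBE0-D3(BJ)/def2-SVP, 20.6 kcal/mol at ωB97X-D/def2-TZVP and 18.0 kcal/mol at ωB97M-V/def2-TZVP. What does a surrounding medium do? For one continuum, going from the gas phase to the SMD (solvation model based on density) continuum model of toluene at B3LYP-D3(BJ)/def2-SVP, in electronic energy, raises the barrier, counted from the separated molecules, by 1.1 kcal/mol. For the other solvent, going from the gas phase to the SMD (solvation model based on density) continuum model of acetonitrile at B3LYP-D3(BJ)/def2-SVP, in electronic energy, raises the barrier, counted from the separated molecules, by 1.7 kcal/mol.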